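Question: how high is the barrier for the transfer of two hydrogen atoms from `[NH2:7][NH2:8]` to `[CH2:3]=[O:9]`, and how does that number move when the level of theory is changed on the same set of optimised structures?

Answer. Four bonds are made or broken as drawn. C3-H7 forms and O9-H8 forms on the side of the carbonyl compound. H7-N7 breaks and H8-N8 breaks on the side of the nitrogen compound. In the drawn structures C3-O9 drops to a single bond, while N8-N7 rises to a double bond. The labelled equation is `[O:9]=[CH2:3].[NH2:7][NH2:8]>>[CH3:3][OH:9].[H]/[N:7]=[N:8]/[H]`, and the products are `[CH3:3][OH:9]` and `[H]/[N:7]=[N:8]/[H]`. One hydrogen leaves each nitrogen; H7 goes to carbon and H8 goes to oxygen. At the saddle point the reacting atoms C3, H7, N7, N8, H8 and O9 form a ring of six atoms.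

The saddle point and the minima on both sides were optimised at B3LYP-D3(BJ)/def2-SVP; every other level is a single point on those structures. Two things are open. How high is the climb at each level? What does the reaction energy come to at each level?

First the convention: what follows is electronic energy at B3LYP-D3(BJ)/def2-SVP in the gas phase wherever nothing else is named, with each barrier counted from the separated molecules. For the climb, with the saddle point and the minima on both sides kept as optimised at B3LYP-D3(BJ)/def2-SVP, the barrier in electronic energy above the separated molecules in the gas phase comes to 25.1 kcal/mol at B3LYP/def2-SVP, 34.1 kcal/mol at M06-2X/def2-TZVP, 35.3 kcal/mol at ωB97M-V/def2-TZVP and 22.4 kcal/mol at B3LYP-D3(BJ)/def2-SVP. As for the dispersion correction, at B3LYP-D3(BJ)/def2-SVP, in electronic energy, the D3(BJ) dispersion term lowers the barrier, counted from the separated molecules, by 2.8 kcal/mol.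

Now the reaction energies, in the same order of levels. The functional taken by itself gives a reaction energy of 4.5 kcal/mol in electronic energy between the separate, relaxed molecules of the two sides at B3LYP/def2-SVP//B3LYP-D3(BJ)/def2-SVP in the gas phase. At the geometry's own level the calculation gives a reaction energy of 4.5 kcal/mol in electronic energy between the separate, relaxed molecules of the two sides at B3LYP-D3(BJ)/def2-SVP in the gas phase. The next functional gives a reaction energy of 3.7 kcal/mol in electronic energy between the separate, relaxed molecules of the two sides at M06-2X/def2-TZVP//B3LYP-D3(BJ)/def2-SVP in the gas phase. The remaining one gives a reaction energy of 4.1 kcal/mol in electronic energy between the separate, relaxed molecules of the two sides at ωB97M-V/def2-TZVP//B3LYP-D3(BJ)/def2-SVP in the gas phase.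

Then come the shifts of the climb against the geometry's own level. According to the calculation, going from B3LYP-D3(BJ)/def2-SVP to M06-2X/def2-TZVP//B3LYP-D3(BJ)/def2-SVP, in electronic energy in the gas phase, raises the barrier, counted from the separated molecules, by 11.8 kcal/mol. Likewise, going from B3LYP-D3(BJ)/def2-SVP to ωB97M-V/def2-TZVP//B3LYP-D3(BJ)/def2-SVP, in electronic energy in the gas phase, raises the barrier, counted from the separated molecules, by 12.9 kcal/mol.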